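`CO[C:2]([CH:5]=[CH2:3])=[CH2:4].CC/[CH:7]=[N:8]/C`

Both reactions start from the same imine, `CC/C=N/C`, and both build the same kind of product, a six-membered ring holding one nitrogen and one carbon-carbon double bond. The partner is a diene with a single group on C2. In the methoxy member that partner is the diene `C=CC(=C)OC`, and the whole reaction, with its atom labels, is `CO[C:2]([CH:5]=[CH2:3])=[CH2:4].CC/[CH:7]=[N:8]/C>>CC[C@H:7]1[CH2:4][C:2](OC)=[CH:5][CH2:3][N:8]1C`. The bromo member uses the diene `C=CC(=C)Br` and numbers its atoms in the same way.

Read the drawing from the ends of the diene. C4 bonds to the imine carbon C7, and C3 bonds to the imine nitrogen N8, giving two new bonds, C4-C7 and C3-N8. In the same step C7-N8 drops to a single bond, C4-C2 drops to a single bond, C5-C3 drops to a single bond, and C2-C5 rises to a double bond.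

The one thing swapped is the group on C2, methoxy against bromo. C2 takes part in neither new bond. It sits next to C4, one end of C4-C7, and it ends up as one end of the ring's double bond. Three things are open for a chemist choosing between these two dienes. What does the swap do to the barrier? Does it touch the new bond beside the group, C4-C7? And what happens at C3-N8, at the other end of the diene?

All the energies here share one convention: unless something else is named, an energy here is an electronic energy at ωB97M-V/def2-TZVP on geometries from B3LYP-D3(BJ)/def2-SVP in the gas phase and a barrier is counted from the separated molecules. The members are compared by their endo transition states, and the exo ones are left out. In the calculation, going from the bromo member to the methoxy member raises the barrier in electronic energy above the separated molecules at ωB97M-V/def2-TZVP//B3LYP-D3(BJ)/def2-SVP in the gas phase by 2.5 kcal/mol, from 25.3 kcal/mol to 27.8 kcal/mol.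

Now the transition states, one bond at a time. To follow how far each bond has come, note that the bond orders are of Wiberg's kind, in the IAO basis, at B3LYP-D3(BJ)/def2-SVP. Across the pair, the transition state is early in both members. The new bond beside the group is C4-C7. C4-C7 at the transition state of the bromo member, 2.26 Å, is longer than that bond at the transition state of the methoxy member, 2.22 Å. As for its progress in bond order, the share of its change in bond order that C4-C7 has made at the transition state of the bromo member, 36%, and that at the transition state of the methoxy member, 38%, are about the same.

Now C3-N8, at the other end of the diene. C3-N8 at the transition state of the methoxy member, 2.12 Å, is longer than that bond at the transition state of the bromo member, 2.02 Å, and the share of its change in bond order that C3-N8 has made at the transition state of the methoxy member, 37%, is smaller than that at the transition state of the bromo member, 44%. Within the methoxy member, at the transition state of the methoxy member, C4-C7 and C3-N8 are about equally far along.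

Where does each reaction end up? For the finished ring, the reaction energy in electronic energy between the separate, relaxed molecules of the two sides at ωB97M-V/def2-TZVP//B3LYP-D3(BJ)/def2-SVP in the gas phase for the bromo member, -34.0 kcal/mol, is lower than that for the methoxy member, -32.5 kcal/mol. For a second reading of the two barriers, the barrier in electronic energy above the separated molecules at B3LYP-D3(BJ)/def2-SVP in the gas phase for the methoxy member, 21.6 kcal/mol, is higher than that for the bromo member, 19.4 kcal/mol.

Does the C3-N8 distance go along with the barrier in this pair?

In this pair the lower barrier in electronic energy above the separated molecules at ωB97M-V/def2-TZVP//B3LYP-D3(BJ)/def2-SVP in the gas phase goes with the shorter C3-N8 distance at the transition state.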